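The forecaster could see the two structures, the bonds that change, the level, the medium and the question; it could see no number of the calculation. The reaction as drawn is `FC(F)(F)/[CH:6]=[CH:4]/[CH:8]=[O:1].C1CC[C:2](=[CH2:9])C1>>FC(F)(F)[C@@H:6]1[CH:4]=[CH:8][O:1][C:2]2(CCCC2)[CH2:9]1`. As drawn, from left to right, this step is a hetero-Diels-Alder reaction of a heterodiene with an alkene. Partner A is `[O:1]=[CH:8]/[CH:4]=[CH:6]/C(F)(F)F`, which bears O1, C4, C6 and C8, and partner B is `[CH2:9]=[C:2]1CCCC1`, which bears C2 and C9. In partner A, C6 bears the trifluoromethyl group and C8 is the aldehyde carbon; in partner B, C2 is the ring carbon and C9 is the methylene end. The product is drawn with a six-membered ring that holds one oxygen and shares one carbon with a five-membered ring. In the drawing, C6-C9 and O1-C2 form, C4-C8 rises to a double bond, and C6-C4, C8-O1 and C9-C2 each drop to a single bond.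

The forecaster reasoned that the trifluoromethyl group on C6 would lower the orbitals of the heterodiene and would make partner A the electron-poor component. It expected C9 to be the nucleophilic site of partner B, and it expected C2 to be the site best able to carry positive charge. The forecaster inferred that polarity would dictate strong asynchrony. It expected C6-C9 to form first and most, since C9 should attack a carbon made electrophilic by the trifluoromethyl group and by conjugation to the aldehyde. It expected O1-C2 to form late, since the tertiary centre C2 should carry the developing positive charge. The forecaster guessed a length for each of these two bonds, and it guessed the longer one for O1-C2. The forecaster concluded that the transition state would be central, with the carbon-carbon bond advanced while the carbon-oxygen bond would still lag. It judged that activated unsaturated aldehydes would react with simple alkenes thermally but not fast, and it guessed a barrier from that judgement.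

The account now passes to the calculation. Its saddle point has a single imaginary frequency of 467i cm-1. Of the stretching of the two forming bonds in the imaginary mode, C6-C9 makes up 85%. The optimised structure has C6-C9 at 1.98 Å at the transition state. The forecast of 2.10 Å for C6-C9 was 0.12 Å too long, which counts as a hit. For the carbon-oxygen contact, the same structure has O1-C2 at 2.46 Å. The forecast of 2.60 Å for O1-C2 was 0.14 Å too long, which counts as a hit. The finished bonds come to C6-C9 at 1.53 Å at the product end of the path and O1-C2 at 1.45 Å.

By bond order is meant the Wiberg bond order in the IAO basis, by charge the IAO charge, at B3LYP-D3(BJ)/def2-SVP. Turning to how far the bonds have come, the saddle point has a bond order of 0.50 for C6-C9 at the transition state and a bond order of 0.17 for O1-C2. C6-C9 has covered 50% of the way to its product bond order, and O1-C2 has covered 19% of the way to its product bond order. The two forming bonds have made 34% of their change in bond order on average. The blind forecast that the transition state would be central does not hold: the transition state is early. Within partner A the saddle point has a bond order of 1.32 for C4-C8 at the transition state, a bond order of 1.37 for C6-C4 and a bond order of 1.58 for C8-O1. Within partner B it has a bond order of 1.43 for C9-C2. As for the course of the step, along the path the bonds change in one stage, and along the path C6-C9 changes before O1-C2. Partner A has taken up 0.28 e of charge at the transition state, and partner B has given up 0.28 e of charge at the transition state.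

The energies come next. Unless something else is named, barriers are counted from the complex of the two partners and given in free energy (low modes after Grimme, 1 M), in the gas phase, at ωB97M-V/def2-TZVP//B3LYP-D3(BJ)/def2-SVP. Across the step, the calculation arrives at a reaction energy of -29.2 kcal/mol at ωB97M-V/def2-TZVP//B3LYP-D3(BJ)/def2-SVP in the gas phase, in free energy (low modes after Grimme, 1 M), between the minima at the two ends of the path. On the geometries optimised at B3LYP-D3(BJ)/def2-SVP, the saddle point's and those of the minima on both sides, the barrier in free energy (low modes after Grimme, 1 M) above the complex of the two partners in the gas phase comes to 17.8 kcal/mol at B3LYP-D3(BJ)/def2-SVP, 20.0 kcal/mol at M06-2X/6-31G(d), 22.0 kcal/mol at M06-2X/def2-TZVP, 22.4 kcal/mol at ωB97X-D/6-311+G(d,p) and 23.1 kcal/mol at ωB97M-V/def2-TZVP. The blind forecast of 25.0 kcal/mol for the barrier in free energy (low modes after Grimme, 1 M) above the complex of the two partners at ωB97M-V/def2-TZVP//B3LYP-D3(BJ)/def2-SVP in the gas phase was 1.9 kcal/mol too high, which counts as a hit.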